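`c1ccc([N+:2](=[CH2:4])[O-:7])cc1.c1coc([C:3]#[CH:5])c1`

Student: How do these two molecules join up into a ring, and what does the calculation say about the way there?

Tutor: Let us begin with the ring of five atoms in which the bonds change: N2, C4, C5, C3 and O7. The reaction as drawn is `c1ccc([N+:2](=[CH2:4])[O-:7])cc1.c1coc([C:3]#[CH:5])c1>>c1ccc([N:2]2[CH2:4][CH:5]=[C:3](c3ccco3)[O:7]2)cc1`. The step drawn here, read from left to right, is a 1,3-dipolar cycloaddition of a nitrone to an alkyne.

Take the left partner, `[CH2:4]=[N+:2]([O-:7])c1ccccc1`, atom by atom. N2 carries a phenyl ring and a positive formal charge. It is joined by a double bond to the methylene carbon C4 and by a single bond to O7, which carries the negative formal charge. The right partner, `[CH:5]#[C:3]c1ccco1`, has a triple bond between C3 and C5. C3 bears the furan ring, and C5 bears a hydrogen.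

Now read the other side of the arrow, `[CH:5]1=[C:3](c2ccco2)[O:7][N:2](c2ccccc2)[CH2:4]1`. The new ring runs from N2 to C4, on to C5 and C3, then to O7 and back to N2. The furan ring is still on C3, and the phenyl ring is still on N2. Two bonds form, C4-C5 and O7-C3. C4-N2 drops to a single bond. C5-C3 is drawn as a double bond on this side. The drawing of the ring carries no formal charges.

For the energies to come, unless something else is named, barriers are counted from the complex of the two partners and given in electronic energy, in the gas phase, at B3LYP-D3(BJ)/def2-SVP. For the bonds, by bond order is meant the Wiberg bond order in the IAO basis.

Follow C4-C5 and O7-C3 from the reactant end: at 24% of the stretch of the path in which the bonds change, the electronic energy at B3LYP-D3(BJ)/def2-SVP in the gas phase is 8.5 kcal/mol above the complex of the two partners, with C4-C5 at 2.27 Å (bond order 0.25), O7-C3 at 2.42 Å (0.14).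

How high is the top of the path? The calculation gives a 9.0 kcal/mol barrier at B3LYP-D3(BJ)/def2-SVP in the gas phase, in electronic energy, above the complex of the two partners. Beside it stands a 13.2 kcal/mol barrier at ωB97M-V/def2-TZVP//B3LYP-D3(BJ)/def2-SVP in the gas phase, in electronic energy, above the complex of the two partners.

Where on the path does that transition state lie? 31% of the stretch of the path in which the bonds change lies before the transition state. At the transition state the two forming bonds stand, on average, at 26% of their change in bond order; under 40% counts as early and over 60% as late, so it is early; the per cent of the stretch measures something else, the place on the way.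

Which of the two new bonds has come further there? C4-C5 is further along than O7-C3 at the transition state.

And do C4-C5 and O7-C3 change together or one after the other? Along the path O7-C3 lags behind C4-C5. In figures, C4-C5 has made half of its change by 40% of the stretch of the path in which the bonds change, and O7-C3 has made half of its change by 66% of that stretch. The path runs in one stage.

Now go on past the transition state. Look once more at C4-C5 and O7-C3: at 99% of the stretch of the path in which the bonds change, the electronic energy at B3LYP-D3(BJ)/def2-SVP in the gas phase is 38.2 kcal/mol below the complex of the two partners, with C4-C5 at 1.53 Å (bond order 0.99), O7-C3 at 1.48 Å (0.94). At 99% of that stretch the path is not yet at its end: the energy there lies 10.1 kcal/mol above the minimum at the product end of the path. The step as a whole has a -48.3 kcal/mol reaction energy at B3LYP-D3(BJ)/def2-SVP in the gas phase, in electronic energy, between the minima at the two ends of the path.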